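The forecaster could see the drawn structures and the list of bonds that change, and it could see no number from any calculation. The step as drawn is `[CH2:3]([Br:5])CCC[N:2]1CCCC[C@H]1c1c(cc2O[C@@H](c3ccc(O)c(O)c3)[C@H](C(c2c1O)=O)O)O>>C1C[N+:2]2([C@H](c3c(c4c(cc3O)O[C@@H](c3cc(c(cc3)O)O)[C@@H](O)C4=O)O)CC1)CCC[CH2:3]2.[Br-:5]`.

What happens here is a displacement of bromide by an amine of the same chain, which closes a ring. N2 is the ring nitrogen, C3 is the terminal carbon of the chain on N2, and Br5 is bonded to C3. N2-C3 forms and C3-Br5 breaks. The product carries a positive charge on N2, and Br5 leaves as bromide.

What barrier should such a step have? The forecaster reasoned that a neutral molecule turns into a cation and a bromide anion here. It expected the separating charges to find no outside stabilization, and that should cost energy. The forecaster thought that a phenolic hydroxyl group would probably engage the nitrogen lone pair in the reactant. Giving up that contact should add to the barrier. Bromide should work against this as a good leaving group, and the nearby cation might help it too. The forecaster judged that these effects would roughly offset each other.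

What should the transition state look like? The forecaster expected C3-Br5 to be strongly stretched, in the mistaken belief that only wide separation would let the charges stabilize each other, when in fact opposite charges do so more strongly the closer they are. It expected N2-C3 to be fairly advanced.

Now the energies. Both geometries and energies are those of the neural network potential OrbMol v2. The zero is the minimum on the reactant side, with gas-phase electronic energy, if nothing else is said.

How do the two sides of the step compare? The calculation puts them at a reaction energy of -6.5 kcal/mol from the first minimum to the last, the products staying together as an ion pair.

How high does the barrier lie? The step has a barrier that comes to 18.2 kcal/mol. The blind forecast of 26.0 kcal/mol for the barrier lies 7.8 kcal/mol over the calculated value. The path was followed from a single initial conformer.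

What bonding does the transition state hold? GFN2-xTB provided the Wiberg bond orders. The computed structure carries a bond order of 0.28 for N2-C3 in the transition structure and a bond order of 0.57 for C3-Br5.

Where do the atoms of the new bond stand? The closed ring has N2-C3 of length 1.51 Å at the end of the path. Next comes N2-C3 at 2.14 Å in the transition structure. The guess of 2.05 Å for N2-C3 is 0.09 Å shorter than the calculated value.

And the bond to bromine? The optimised structures give C3-Br5 of length 1.96 Å at the reactant end and C3-Br5 at 2.46 Å in the transition state. The forecast of 2.55 Å for C3-Br5 is 0.09 Å longer than the calculated value. The potential was trained to match ωB97M-V/def2-TZVPD.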